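`C[C:2](=[O:3])[N-:4][N+:9]#[C:1]c1ccoc1`

A methyl group sits on C2 and a furan ring sits on C1 in the reaction as drawn: `C[C:2](=[O:3])[N-:4][N+:9]#[C:1]c1ccoc1>>C[c:2]1[o:3][c:1](-c2ccoc2)[n:9][n:4]1`.

As drawn, from left to right, this step is a ring closure of an N-acyl nitrile imine to a 1,3,4-oxadiazole.

What is the reactant? In `C[C:2](=[O:3])[N-:4][N+:9]#[C:1]c1ccoc1`, C2 is a carbonyl carbon with O3 as its oxygen. C2 is also bonded to N4, which bears a negative formal charge. N4 is bonded to N9, which bears a positive formal charge, and N9 is joined to C1 by a triple bond. The furan ring is attached to C1 through a carbon that has no bond to the ring oxygen.

What is the product? The molecule `Cc1nnc(-c2ccoc2)o1` is neutral, with no formal charges, and its central ring has five members: two carbons, two adjacent nitrogens and one oxygen.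

Which bonds change? The new bond C1-O3 closes the ring. C2-O3 drops to a single bond, N4-C2 gains double-bond character, and C1-N9 drops to a double bond.

Each barrier stands above the reactant at its lowest located minimum; the structures are the gas-phase ones throughout, and a solvent model is laid on them in single-point calculations; barriers are told in electronic energy, at B3LYP-D3(BJ)/def2-SVP.

For this step a barrier of 6.3 kcal/mol in the gas phase stands beside one of 6.6 kcal/mol in a conductor-like polarizable continuum model of toluene, and the shift is +0.3 kcal/mol.

Taking the 134 counted steps of the class together, a median shift of +0.8 kcal/mol is found, and a span of +0.3 kcal/mol to +1.0 kcal/mol for eight of ten; this step, itself counted, lies at the lower edge of that span.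

Where a further step of this class comes in, the estimate of the barrier in the conductor-like model of toluene is the value in the gas phase plus 0.8 kcal/mol; the margin on that is 0.5 kcal/mol (so far does the span reach from its median); no error of a continuum model is in that margin, only the spread of the shift; the margin of this class is larger than half of its median shift (0.5 kcal/mol against 0.8 kcal/mol): in eight of ten counted steps the barrier shifts the same way, by +0.3 kcal/mol at one end and +1.0 kcal/mol at the other.

Carried out on this step, the rule gives 6.3 kcal/mol plus 0.8 kcal/mol, that is 7.1 kcal/mol; in the conductor-like model of toluene the calculation finds 6.6 kcal/mol, and that leaves 0.5 kcal/mol, inside the margin; without the 0.8 kcal/mol of the rule the gap is 0.3 kcal/mol, the smaller of the two: here the 0.8 kcal/mol takes the estimate further off.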